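Student: Which bonds have to be made and broken in `C[CH:6]=[CH2:4].C=N[CH:3]([OH:2])[CH3:1]>>C=N[CH:3]=[O:2].C[CH:6]([CH3:4])[CH3:1]`, and what does the barrier of this step come to?

Tutor: C4-H2 and C6-C1 have to be made, and H2-O2 and C1-C3 have to be broken. The steps classed with this one are steps that start from two molecules, taken from a public data set and computed anew; they share one pattern of bonds with it: a carbon-carbon bond forms, a carbon-hydrogen bond forms, a carbon-carbon bond breaks, a hydrogen-oxygen bond breaks, a carbon-oxygen single bond becomes a double bond and a carbon-carbon double bond becomes a single bond. For the class it counts which bonds change and which of them share an atom, nothing else in the molecules; no member has more than 10 non-hydrogen atoms. Take the two molecules in turn. `[CH2:4]=[CH:6]C` is propene: C6 and C4 share the double bond, C4 is the methylene end bearing two hydrogens, and C6 bears one hydrogen and a methyl group. `C=N[CH:3]([CH3:1])[OH:2]` is an alcohol: its carbon C3 bears the hydroxyl oxygen O2, which carries H2, and beside O2 it bears a hydrogen, the methyl carbon C1 and a nitrogen, and that nitrogen is doubly bonded to a methylene carbon. H2, the hydroxyl hydrogen, ends up on C4; C1, with its three hydrogens, ends up on C6. At the saddle point the reacting atoms form a ring of six atoms: C4, H2, O2, C3, C1 and C6. C3-O2 rises to a double bond, and C6-C4 drops to a single bond. On the product side, `C=N[CH:3]=[O:2]` has C3 bearing a hydrogen, the nitrogen and the doubly bonded O2. `C[CH:6]([CH3:4])[CH3:1]` is isobutane: C6 now bears C1, C4, a further methyl group and one hydrogen, and C4 has become a methyl carbon with the former H2 as its third hydrogen.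

B3LYP-D3(BJ)/def2-SVP for energies, geometries and harmonic frequencies alike, ideal gases at 298.15 K and 1 atm each; in this class two molecules meet at the saddle point, and barriers count from the separated molecules. To the electronic barrier are added the changes in zero-point energy and thermal enthalpy and the entropy term, which is minus the temperature times the change in entropy. This step's barrier is 73.2 kcal/mol in electronic energy and 82.5 kcal/mol in free energy: a correction of +9.3 kcal/mol. Two molecules become one unit at the saddle point, so free motion turns into vibration: the entropy term alone comes to +12.1 kcal/mol. 67 steps counted for the class: a median correction of +9.3 kcal/mol, four in five between +7.6 kcal/mol and +10.8 kcal/mol; this step's correction lies inside that range. An estimate for a further step of the class: its electronic barrier and 9.3 kcal/mol on top, give or take 1.7 kcal/mol; at least four counted steps in five bear that out. For this step the sum is 82.5 kcal/mol, the computed barrier 82.5 kcal/mol: a gap of 0.0 kcal/mol, inside the margin. B3LYP-D3(BJ)/def2-SVP puts this step's electronic barrier too low: on the same geometries ωB97M-V/def2-TZVP gives 83.5 kcal/mol.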